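`Fc1cc(F)cc([N+:5]([CH-:9][CH:4]=[CH2:8])=[CH2:3])c1`

A: Start with the groups. N5 carries a difluorophenyl ring and a formal positive charge. It is doubly bonded to C3, a methylene end, and singly bonded to C9, which bears the formal negative charge. C9 is joined to C4, and C4 is doubly bonded to C8, a second methylene end.

B: Write out the change.

A: The step runs `Fc1cc(F)cc([N+:5]([CH-:9][CH:4]=[CH2:8])=[CH2:3])c1>>Fc1cc(F)cc([N:5]2[CH:9]=[CH:4][CH2:8][CH2:3]2)c1`.

B: What name does it take?

A: The step drawn here, read from left to right, is a 1,5-electrocyclisation of a C-vinyl azomethine ylide.

B: Which bonds change in the drawing?

A: C3-C8 forms. The product has a five-membered ring of N5, C9, C4, C8 and C3. C9-C4 rises to a double bond, while C4-C8 and N5-C3 each drop to a single bond. Both formal charges are gone from the product, and the difluorophenyl ring stays as drawn on N5.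

B: So one new bond has to close between two methylene ends. How far apart do C3 and C8 stand at the saddle point?

A: The optimised structure has C3-C8 measuring 2.51 Å at the transition state, and the path ends with C3-C8 measuring 1.55 Å at the product end of the path.

B: And in bonding terms, how far has that contact come?

A: For this question, bond orders are Wiberg bond orders in the IAO basis and charges are IAO charges, at B3LYP-D3(BJ)/def2-SVP. The calculation finds a C3-C8 bond order of 0.43 at the transition state, and C3-C8 has covered 30% of the way to its product bond order. The saddle point is early.

B: Where do the three other bonds stand at that point?

A: The computed structure has a C9-C4 bond order of 1.49 at the transition state, an N5-C3 bond order of 1.26 and a C4-C8 bond order of 1.47.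

B: Does the path break into separate events?

A: Here the path runs in one stage.

B: What charges do the two joining carbons carry on the way in?

A: The path opens with C3 with a charge of -0.33 e at the reactant end of the path and C8 with a charge of -0.35 e. The saddle point then has C3 with a charge of -0.28 e at the transition state and C8 with a charge of -0.33 e.

B: Now the energies. How high is the climb?

A: As the convention for what comes next, the level is ωB97M-V/def2-TZVP//B3LYP-D3(BJ)/def2-SVP in the gas phase and the energies are given in electronic energy, unless something else is named; a barrier is counted from the reactant at its lowest located minimum. The step has a barrier in electronic energy above the reactant at its lowest located minimum at ωB97M-V/def2-TZVP//B3LYP-D3(BJ)/def2-SVP in the gas phase that comes to 6.7 kcal/mol.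

B: And where does it end?

A: The ring closure ends with a reaction energy of -51.9 kcal/mol in electronic energy between the separate, relaxed molecules of the two sides at ωB97M-V/def2-TZVP//B3LYP-D3(BJ)/def2-SVP in the gas phase.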